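Question: for the addition of `C#C` to `CC(=[N+]=[N-])c1ccccc1`, giving `C[C@@]1(c2ccccc2)C=CN=N1`, describe how the bonds change along the computed path, where the transition state lies, and how high the barrier is.

Answer. The labelled reaction is `C[C:8](c1ccccc1)=[N+:6]=[N-:7].[CH:5]#[CH:1]>>C[C@:8]1(c2ccccc2)[N:6]=[N:7][CH:1]=[CH:5]1`. Start with the groups on the reacting atoms. C8 of the diazo compound carries a methyl group and a phenyl ring and is drawn with a double bond to N6. N6 bears the formal positive charge, and the terminal N7 bears the formal negative charge. The other partner has only two carbon atoms, C5 and C1, each with one hydrogen, joined by a triple bond. In the product C8 has four single bonds: to the methyl group, to the phenyl ring, to N6 and to C5. It is a stereocentre there. The formal charges are gone.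

Comparing the two sides gives the bonds that change. C8-C5 forms and N7-C1 forms, so a ring closes. The product ring holds five atoms. C8-N6 drops to a single bond. The triple bond between the two carbon atoms of the alkyne is drawn as a double bond in the product. The reacting atoms C8, N6, N7, C1 and C5 make up a ring of five atoms at the transition state.

Three things are open. How many stages does the path have? Where on it does the transition state lie? How high is the barrier?

Two conventions are needed for what comes next: bond orders are Wiberg bond orders in the IAO basis, and energies are given in electronic energy at B3LYP-D3(BJ)/def2-SVP in the gas phase, unless something else is named, and a barrier is counted from the complex of the two partners.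

On the number of stages, the calculation finds that the path has a single stage.

Now walk the path from the reactant end, watching the two gaps that have to close, from C8 to C5 and from N7 to C1. 3% into the stretch of the path in which the bonds change, the electronic energy at B3LYP-D3(BJ)/def2-SVP in the gas phase stands at 8.4 kcal/mol above the complex of the two partners; C8-C5 is 2.56 Å long (bond order 0.07), N7-C1 is 2.58 Å long (0.06).

Where is the top of the profile? In the calculation the transition state lies at 32% of the stretch of the path in which the bonds change, and judged by how far the bond changes have come, the transition state is early. The height of that point is a 15.9 kcal/mol barrier in electronic energy above the complex of the two partners at B3LYP-D3(BJ)/def2-SVP in the gas phase. A single-point energy on the same geometry gives a 17.9 kcal/mol barrier in electronic energy above the complex of the two partners at ωB97M-V/def2-TZVP//B3LYP-D3(BJ)/def2-SVP in the gas phase.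

The thing to look at next is again the pair of new bonds, their lengths and their bond orders, and where the energy stands. 48% into the stretch of the path in which the bonds change, the electronic energy at B3LYP-D3(BJ)/def2-SVP in the gas phase stands at 11.3 kcal/mol above the complex of the two partners; C8-C5 is 2.04 Å long (bond order 0.54), N7-C1 is 2.13 Å long (0.49).

How far along is each new bond when it reaches the midpoint of its change? For the carbon-carbon bond, C8-C5 is half changed at 46% of the stretch of the path in which the bonds change, and for the nitrogen-carbon bond, N7-C1 is half changed at 53% of that stretch.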